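At the reactant end of the path stand two separate species. One is the anion `CC(C)(C)[S-:6]`, in which the sulfur S6 carries the formal negative charge and is attached to a carbon bearing three methyl groups. The other is `C[CH2:4][F:8]`, in which the methylene carbon C4 holds a methyl group, two hydrogens and the fluorine F8. The products are the thioether `CC(C)(C)[S:6][CH2:4]C` and the free anion `[F-:8]`. Reading the drawn structures against each other, two bonds are involved: S6-C4 forms, and C4-F8 breaks. The formal charge that begins on S6 ends on F8. Nothing else in either skeleton is redrawn.

Several questions are left open by the drawing, and the discussion below takes them in turn. Does the exchange at C4 pass through one stage or through several? Where along the path does the transition state lie? How high is the barrier, and how does its value depend on the level at which the energy is evaluated?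

Two conventions are needed for what comes next. For the energies, the level is B3LYP-D3(BJ)/ma-def2-SVP (with p functions on hydrogen) in a conductor-like polarizable continuum model of acetonitrile and the energies are given in electronic energy, unless something else is named; a barrier is counted from the complex of the two partners; the geometries were optimised in that medium too. For the electronic descriptors, the charges are IAO charges and the bond orders are of Wiberg's kind, in the IAO basis.

The place to begin is the start of the stretch, with attention to the distance from S6 to C4 and to the state of the bond from C4 to F8: 3% into the stretch of the path in which the bonds change, the electronic energy at B3LYP-D3(BJ)/ma-def2-SVP (with p functions on hydrogen) in a conductor-like polarizable continuum model of acetonitrile stands at 9.9 kcal/mol above the complex of the two partners; S6-C4 is 2.93 Å long (bond order 0.06), C4-F8 is 1.46 Å long (0.78).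

On the shape of the exchange, along the path the bonds change in one stage. The two bonds can each be located by their midpoints. For the sulfur side, S6-C4 reaches half of its change at 48% of the stretch of the path in which the bonds change; for the fluorine side, C4-F8 reaches half of its change at 39% of that stretch.

The next matter is the position of the saddle point on this same scale. In the computed path, the transition state comes at 42% of that stretch, and judged by how far the bond changes have come, the transition state is central.

The height of that saddle point is then the quantity of interest. The path's own level yields a barrier in electronic energy above the complex of the two partners at B3LYP-D3(BJ)/ma-def2-SVP (with p functions on hydrogen) in a conductor-like polarizable continuum model of acetonitrile that comes to 21.9 kcal/mol. A single-point evaluation on the same geometries returns a barrier in electronic energy above the complex of the two partners at ωB97M-V/def2-TZVP//B3LYP-D3(BJ)/ma-def2-SVP (with p functions on hydrogen) in a conductor-like polarizable continuum model of acetonitrile that comes to 27.8 kcal/mol. Both values are model results, and the calculation offers no ground for choosing between them.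

What remains is the product end of the stretch, where the things to inspect are the contact of S6 with C4 and the separation of F8 from the carbon it has left: 95% into the stretch of the path in which the bonds change, the electronic energy at B3LYP-D3(BJ)/ma-def2-SVP (with p functions on hydrogen) in a conductor-like polarizable continuum model of acetonitrile stands at 0.1 kcal/mol below the complex of the two partners; S6-C4 is 2.06 Å long (bond order 0.91), C4-F8 is 2.48 Å long (0.04).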